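Let us start with what stands on the board. The reactant is `CC(C#N)CN`, and with labels it is `C[CH:9](CN)[C:7]#[N:2]`. C9 is the carbon in the middle: it carries a methyl group, an aminomethyl group, one hydrogen and the cyano group. The cyano group is attached through its carbon, C7, and C7 is triply bonded to N2. In the product, `C[CH:9](CN)[N+:2]#[C-:7]`, the same two atoms are still triply bonded to one another, but now N2 is the atom attached to C9, with a formal positive charge on N2 and a formal negative charge on C7. So two bonds are at stake: C9-N2 forms and C9-C7 breaks. Nothing else in the skeleton is redrawn; the methyl group and the aminomethyl group stay where they are.

What would one say from the drawing alone? The forecaster pictured the alkyl carbon sliding across the cyano group, and it reasoned that this unit would migrate as a whole. The forecaster thought that the crossing point would look like an ion pair, with positive charge developing on the migrating carbon. It reasoned that the two alkyl substituents should stabilise that charge, and it expected the amino group to counter this only slightly. The forecaster concluded that the barrier should therefore lie somewhat under that of the unsubstituted parent. The forecaster argued that a bridged arrangement would put the migrating carbon roughly equidistant from both ends, so the two bond changes should run together. It judged that such a bridge would be fairly symmetric, so the transition state should be central. The forecaster expected no intermediate on the way, so the path should run as a single stage.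

Now we walk along the computed path, and we need two conventions. For the energies, barriers are counted from the minimum at the reactant end of the path; unless something else is named they are given in electronic energy, in the gas phase, at B3LYP-D3(BJ)/def2-SVP. For the bonds, by bond order is meant the Wiberg bond order in the IAO basis.

We look at C9 and its distances to the two ends of the cyano group near the reactant end of the stretch: 3% into the stretch of the path in which the bonds change, the electronic energy at B3LYP-D3(BJ)/def2-SVP in the gas phase stands at 35.9 kcal/mol above the minimum at the reactant end of the path; C9-N2 is 2.29 Å long (bond order 0.06), C9-C7 is 1.54 Å long (0.94).

Where is the top? In the calculation, the transition state comes at 50% of the stretch of the path in which the bonds change. The climb to that point comes out as a barrier of 62.1 kcal/mol in electronic energy above the minimum at the reactant end of the path at B3LYP-D3(BJ)/def2-SVP in the gas phase. A single-point energy on the same geometries yields a barrier of 57.2 kcal/mol in electronic energy above the minimum at the reactant end of the path at ωB97M-V/def2-TZVP//B3LYP-D3(BJ)/def2-SVP in the gas phase. On the height, the blind forecast of 38.0 kcal/mol for the barrier in electronic energy above the minimum at the reactant end of the path at B3LYP-D3(BJ)/def2-SVP in the gas phase came out 24.1 kcal/mol too low. The blind forecast that the transition state would be central holds: judged by how far the bond changes have come, the transition state is central.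

Beyond the top we keep our eyes on the same two distances and on the energy. On the product side, 76% into the stretch of the path in which the bonds change, the electronic energy at B3LYP-D3(BJ)/def2-SVP in the gas phase stands at 53.3 kcal/mol above the minimum at the reactant end of the path; C9-N2 is 1.67 Å long (bond order 0.71), C9-C7 is 2.14 Å long (0.18).

What about the number of stages between the two ends? Here the blind forecast that the path would run in one stage holds: the path runs in one stage.

That leaves the sequence of the two bonds. The optimised path shows that C9-C7 is half changed at 43% of the stretch of the path in which the bonds change, and that C9-N2 is half changed at 56% of that stretch. As to their order, the blind forecast that the two bonds would change together along the path has the numbers leaning against it: they put the breaking of C9-C7 ahead, though not by enough on every measure for a firm call.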